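On the alkene `C[C:1](C)=[CH:5]c1ccccc1`, C1 carries two methyl groups, and C5 carries one hydrogen and a phenyl ring. The other molecule, `[CH:7]#[N+:3][S-:4]`, is a chain of three heavy atoms: C7 at its end bears one hydrogen and is triple-bonded to N3, and N3 is bonded to S4. N3 has a formal plus charge and S4 a formal minus charge. The reaction as drawn is `[CH:7]#[N+:3][S-:4].C[C:1](C)=[CH:5]c1ccccc1>>C[C:1]1(C)[S:4][N:3]=[CH:7][C@@H:5]1c1ccccc1`.

The step drawn here, read from left to right, is a 1,3-dipolar cycloaddition of a nitrile sulfide to an alkene.

The product side holds one molecule, `C[C:1]1(C)[S:4][N:3]=[CH:7][C@@H:5]1c1ccccc1`, a neutral ring of five atoms: three carbons, one nitrogen and one sulfur. C7-C5 is a new bond, joining the hydrogen-bearing end of the chain to the alkene carbon with the phenyl ring. S4-C1 is the other new bond, placing the sulfur on the carbon with the two methyl groups. No bond between heavy atoms is drawn as lost outright: C7-N3 drops to a double bond, and C5-C1 drops to a single bond. The formal charges on N3 and S4 are gone from the drawing. In the product, C5 is a stereocentre, drawn with one configuration; C1, with its two methyl groups, is none.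

The class is one in which two molecules become one; the geometries, the harmonic frequencies and the energies all come from one level, B3LYP-D3(BJ)/def2-SVP in the gas phase; a reaction energy here is the product side's energy less the reactant side's, taken between the separate, relaxed molecules of the two sides; each species counts as an ideal gas at 1 atm, 298.15 K. The electronic reaction energy of this step, -44.4 kcal/mol, becomes -27.3 kcal/mol in free energy: the correction amounts to +17.1 kcal/mol. By itself the entropy term is +14.2 kcal/mol: of two molecules' translation and rotation only one molecule's is left in the product; zero-point energy and thermal enthalpy make up the other +2.9 kcal/mol of the correction. Over all 22,021 computed steps in which two molecules become one, whatever their class, none larger than 28 non-hydrogen atoms, the correction has a median of +18.1 kcal/mol, and four in five lie between +16.1 kcal/mol and +19.7 kcal/mol; a step of an unknown class can go by this: add 18.1 kcal/mol to its electronic reaction energy, give or take 2.0 kcal/mol. That count is mostly of cycloadditions, though, and a whole class of any kind can lie outside its margin, often at about 15 kcal/mol. Narrowed to this class (792 counted steps) the median correction is +17.5 kcal/mol and four in five fall between +16.2 kcal/mol and +18.8 kcal/mol; this step's own correction lies inside that range. On a further step of the class the estimate of the reaction energy in free energy is its electronic reaction energy plus 17.5 kcal/mol, give or take 1.3 kcal/mol, as far as that range reaches from the median; the two margins come from how far the corrections scatter; the error of the level itself is in neither. Worked on this step, the rule by the count of molecules gives -26.3 kcal/mol; computed: -27.3 kcal/mol; 1.0 kcal/mol apart, inside the count's margin of 2.0 kcal/mol. With the class known, -44.4 kcal/mol plus 17.5 kcal/mol comes to -26.9 kcal/mol, which leaves 0.4 kcal/mol to the computed -27.3 kcal/mol, inside the class's margin of 1.3 kcal/mol; the nearer estimate is the class's. This step's electronic reaction energy is better taken from ωB97M-V/def2-TZVP, which on the same geometries gives -51.9 kcal/mol.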